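`CCC(=O)[C:7]1=[CH:9][O:2][C:6]1(C)C>>CCC(=O)[C:7]([CH:9]=[O:2])=[C:6](C)C`

`C[C:6]1(C)[O:2][CH:9]=[C:7]1c1ccc(C#N)cc1>>C[C:6](C)=[C:7](c1ccc(C#N)cc1)[CH:9]=[O:2]`

Read from left to right, both reactions drawn here are of one class: each is a four-electron ring opening of a 2H-oxete.

One thing differs between the two drawings: the group on C7, propanoyl in the propanoyl member and 4-cyanophenyl in the 4-cyanophenyl member. Each reactant is a four-membered ring of one oxygen and three carbons, with one double bond in it. Going round the ring: O2 is bonded to C9 and C6, C9 carries one hydrogen and is double-bonded to C7, and C6 carries two methyl groups and is bonded to C7. In both reactions O2-C6 breaks and no bond forms. C9-C7 drops to a single bond, O2-C9 rises to a double bond, and C7-C6 rises to a double bond.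

The changed group stands directly on C7. C7 is neither end of the breaking bond, but it is bonded to C6, which is. In the propanoyl member, the atom attached to C7 is a carbonyl carbon that also bears an ethyl group. In the 4-cyanophenyl member, it is a carbon of a benzene ring, with the cyano group at the opposite ring position.

Each product is an open chain. O2 and C9 make up an aldehyde, and C7 and C6 are joined by a double bond. C6 keeps its two methyl groups, and C7 bears the aldehyde carbon and the changed group, which in the propanoyl member is a ketone.

All barriers here are electronic energies in the gas phase; two barriers that lie 1.0 kcal/mol or less apart count as too close to call; a barrier means, for both members, the height above the reactant at its lowest located minimum; both levels are asked on one set of geometries, optimised at B3LYP-D3(BJ)/def2-SVP.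

At B3LYP/def2-SVP the calculation gives 20.7 kcal/mol for the propanoyl member and 24.8 kcal/mol for the 4-cyanophenyl member; the propanoyl member's is the lower by 4.1 kcal/mol.

At B3LYP-D3(BJ)/def2-SVP the barrier is 19.7 kcal/mol for the propanoyl member and 23.9 kcal/mol for the 4-cyanophenyl member; between the two lies a gap of 4.2 kcal/mol, the propanoyl member being the lower.

From B3LYP/def2-SVP to B3LYP-D3(BJ)/def2-SVP the propanoyl member's barrier moves by -1.0 kcal/mol and the 4-cyanophenyl member's by -0.9 kcal/mol: the gap (the 4-cyanophenyl member's barrier less the propanoyl member's) goes from +4.1 kcal/mol to +4.2 kcal/mol and so moves by 0.1 kcal/mol.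

For the 368 pairs counted in this class, which 264 reactions make up, a barrier's move has a median size of 0.5 kcal/mol, a gap's move one of 0.2 kcal/mol, and eight of ten gaps move by no more than 0.4 kcal/mol; the order that is called at B3LYP/def2-SVP, in 294 pairs, stands at B3LYP-D3(BJ)/def2-SVP in 290, is turned round in none and is too close to call in 4; this pair is among those counted.

For a further pair of this class, what the gap is at B3LYP/def2-SVP serves as the estimate at B3LYP-D3(BJ)/def2-SVP, and 0.4 kcal/mol is what eight of ten keep within; against a gap's 0.2 kcal/mol, a barrier's own median move is 0.5 kcal/mol: twice as much or more; these numbers leave aside how near either level comes to the truth.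

The gap of this pair moves by 0.1 kcal/mol, which lies within the 0.4 kcal/mol of eight in ten; and the order stands: the lower barrier is the propanoyl member's at B3LYP/def2-SVP and at B3LYP-D3(BJ)/def2-SVP.

How often such an estimate holds was counted on some computed cases of the class; for further cases it may hold less often.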